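`CC[N+:9](=[CH2:3])[O-:6].Clc1cccc([C:5]#[N:7])c1>>CC[N:9]1[CH2:3][N:7]=[C:5](c2cccc(Cl)c2)[O:6]1`

`C1CC1[N+:9](=[CH2:3])[O-:6].Clc1cccc([C:5]#[N:7])c1>>Clc1cccc([C:5]2=[N:7][CH2:3][N:9](C3CC3)[O:6]2)c1`

The two reactions drawn here belong to one class: read from left to right, each is a 1,3-dipolar cycloaddition of a nitrone to a cyano group.

In both reactions the nitrile is the same molecule: a benzene ring with a cyano group, C5 triple-bonded to N7, and a chlorine atom meta to it. The nitrone is built the same way in both as well. Its methylene carbon C3 is double-bonded to N9, which carries a formal positive charge, and N9 is single-bonded to O6, which carries a formal negative charge. Two bonds form: C3-N7 joins the methylene carbon to the cyano nitrogen, and O6-C5 joins the nitrone oxygen to the cyano carbon. No bond is drawn as breaking. C3-N9 drops to a single bond, and N7-C5 drops to a double bond. The one group that is changed sits on N9. In the ethyl member it is an ethyl group, a two-carbon chain bound through its methylene carbon; in the cyclopropyl member it is a cyclopropyl group, a three-membered carbon ring bound through one ring carbon. N9 gains no new bond itself, and it stands directly next to C3 and O6, the two nitrone atoms that do. The products are neutral five-membered rings running O6, N9, C3, N7, C5, with the formal charges gone. In each, C5 carries the chlorophenyl ring and is double-bonded to N7, C3 is a methylene group between N9 and N7, and O6 is single-bonded to N9, which keeps the ethyl or the cyclopropyl group.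

The barriers are given at B3LYP-D3(BJ)/def2-SVP, in the gas phase, all of them; both members' barriers are counted from the separated molecules; which barrier is the lower is said only for gaps over 1.0 kcal/mol; the geometries come from B3LYP-D3(BJ)/def2-SVP for both kinds of energy, the harmonic frequencies from the same level; a free energy here means 298.15 K and an ideal gas at 1 atm for every molecule; at the saddle point the two molecules move as one: of two molecules' translation and rotation only one molecule's is left, and the free energy counts that loss where the electronic energy does not.

In electronic energy, the ethyl member has a barrier of 7.4 kcal/mol and the cyclopropyl member one of 9.2 kcal/mol: the two lie 1.8 kcal/mol apart, and the ethyl member has the lower barrier.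

The ethyl member comes to a barrier of 21.9 kcal/mol in free energy, the cyclopropyl member to one of 23.2 kcal/mol, a gap of 1.3 kcal/mol with the ethyl member as the lower.

Going from electronic energy to free energy, the barrier of the ethyl member moves by +14.5 kcal/mol, that of the cyclopropyl member by +14.0 kcal/mol; taken as the cyclopropyl member's barrier less the ethyl member's, the gap is +1.8 kcal/mol in electronic energy and +1.3 kcal/mol in free energy, a move of 0.5 kcal/mol.

Over 36 counted pairs, made of 31 reactions of this class, 14.0 kcal/mol is the median size of a barrier's move and 0.3 kcal/mol that of a gap's; eight of ten gaps move by 0.6 kcal/mol or less; of the 26 pairs whose gap is called in electronic energy, the order in free energy is the same in 25, the reverse in none and too close to call in 1; the count takes in this pair too.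

Where a further pair of the class comes in, the gap in electronic energy carries over to free energy as it is, within 0.6 kcal/mol in eight cases of ten; the barriers themselves move at least twice as far: 14.0 kcal/mol in the median against 0.3 kcal/mol; these numbers leave aside how near the harmonic treatment comes to the truth.

Worked on this pair: a move of 0.5 kcal/mol, within the allowance of 0.6 kcal/mol; the order of the two holds, with the ethyl member the lower in electronic energy as in free energy.

How often such an estimate holds was counted on some computed cases of the class; for further cases it may hold less often.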